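Groups at the reacting atoms, as drawn in `COC(=O)c1ccc(/[CH:3]=[CH:5]/[O:7][CH2:8][C:1]#[CH:9])cc1>>COC(=O)c1ccc([C@H:3]([CH:9]=[C:1]=[CH2:8])[CH:5]=[O:7])cc1`: C3 carries one hydrogen and a benzene ring, and the ring holds a methyl ester at the position para to C3. As drawn, from left to right, this step is a propargyl Claisen-type [3,3]-sigmatropic rearrangement to an allene.

The reactant is an enol ether with a propargyl group on its oxygen. C3 and C5 are the two alkene carbons, and C5 carries one hydrogen and O7. O7 links C5 to C8, a methylene group. C8 is bonded to C1, which carries no hydrogen, and C1 is triply bonded to C9, the alkyne end, with one hydrogen of its own. Neither the benzene ring nor the ester holds a reacting atom. The two molecules are isomers, and the aryl ring with its ester passes through the step unchanged.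

One bond forms and one breaks. C3-C9 forms, a new carbon-carbon bond between the aryl-bearing alkene carbon and the alkyne end. O7-C8 breaks, so the propargyl unit is cut from the oxygen. The other four bonds change order: C5-O7 rises to a double bond, C3-C5 drops to a single bond, C8-C1 rises to a double bond, and the C1-C9 triple bond drops to a double bond. No hydrogen moves. At the saddle point the reacting atoms form a ring of six atoms: C3, C5, O7, C8, C1 and C9.

The product has an aldehyde at C5 and an allene running from C9 through C1 to C8, and C3 is now a stereocentre bearing hydrogen, the aryl ring, C5 and C9.

In this class one molecule passes through the saddle point; level, geometries and harmonic frequencies: B3LYP-D3(BJ)/def2-SVP, gas phase; both barriers count from the reactant at its lowest located minimum. Vibrations keep half a quantum each even at absolute zero: the zero-point energy; its change on the way to the saddle point goes into the barrier. In electronic energy 27.1 kcal/mol, with zero-point energy 25.0 kcal/mol: this reaction's correction comes to -2.1 kcal/mol. Over 177 counted reactions of the class: a median of -1.8 kcal/mol, -2.0 kcal/mol to -1.1 kcal/mol for four in five. What to try on a further reaction of the class: take off 1.8 kcal/mol, allow a margin of 0.7 kcal/mol; at least four cases in five stayed inside that. Here: 25.3 kcal/mol with the median correction, 25.0 kcal/mol by the calculation: 0.3 kcal/mol apart, inside the margin.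

How often such an estimate holds was counted on some computed cases of the class; for further cases it may hold less often.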